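Here is the molecule you brought. `CC(=O)N[C@@H]1[C@@H](O)[C@H](O)[C@@H](CO)O[C@@H]1[S:9][C@@H:7]1[CH2:6][O:5][C@H:3]([O:2]C)[C@H:1]([OH:4])[CH2:8]1` You asked: what does the ring on the far side of the sulfur pay to leave its chair? The neural network potential OrbMol v2 gave both energies and geometries. Start at the far end, at the acetyl group on nitrogen. That amide nitrogen sits on a six-membered sugar ring, which also carries two hydroxyl groups, a hydroxymethyl arm and a ring oxygen. The next ring carbon along, bonded to that ring oxygen, holds S9, and S9 leads across to C7. C7 belongs to a second six-membered ring, which runs C7-C6-O5-C3-C1-C8 and back to C7. Its C3 holds the methoxy oxygen O2, and its C1 holds the hydroxyl O4. What happens here is a tetrahydropyran ring passing out of its chair. The moving atoms are C3-C1-C8-C7-C6-O5, the whole of that ring. A chair lies at the start and a twist-boat at the end. In the chair, O2 on C3 is axial, O4 on C1 is equatorial and S9 on C7 is equatorial.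

The forecaster took the plain six-membered ring with one oxygen as a baseline and judged that the oxygen, by shortening the ring bonds beside it and easing torsion around O5, left the overall picture unchanged. The main penalty, in that reading, came from the methoxy O2 on C3: it stood axial, a lone pair on O5 lay well aligned with the C3-O2 bond, and twisting the ring spoiled that alignment at least partly, adding a little to both barrier and end energy. The forecaster also pictured the transition region as half-chair-like, with the segment around C3 and C1 flattened and the two oxygen substituents eclipsing there, which pushed the barrier up a little further. The hydroxyl O4 on C1 probably donated a weak hydrogen bond to O2 in the chair, a contact that the motion might distort or lose. The twist-boat, however, seemed able to pay this back, for the hydroxyl might find O5 or the flexible arm might bring S9 or the sugar's polar groups nearer. The thio-sugar on C7 began equatorial and was thought to settle into a roomy pseudo-equatorial place, adding little. The forecaster therefore settled on a barrier a little above the baseline and an end energy near it.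

Now the calculation itself. The potential stands in for ωB97M-V in def2-TZVPD. First, the geometry. At the saddle point the total pucker of the ring comes to 0.58 Å; it is 0.56 Å in the chair and 0.77 Å in the twist-boat. Counting starts at the starting minimum, with gas-phase electronic energy, where nothing else is named. The ring crosses a barrier of 10.9 kcal/mol in electronic energy. The barrier is that of one initial conformer. The guess of 10.5 kcal/mol for the barrier in electronic energy was 0.4 kcal/mol too low. The thermal correction gives a free energy barrier of 10.9 kcal/mol at 298 K (Grimme's treatment of low modes). The path also has 3.3 kcal/mol in electronic energy for the reverse step. The end lies 7.6 kcal/mol above the start in electronic energy. The free energy of the step at 298 K comes to 7.4 kcal/mol. For the end minus the start in electronic energy the guess stood at 5.5 kcal/mol, 2.1 kcal/mol too low. A chair with an axial group need not be the lower of the ring's two chairs. This is the first leg of a ring inversion; the way on to the other chair was not computed.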